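Six reacting atoms form the ring in which the bonds change at the saddle point of `Br/[CH:3]=[CH:1]/[CH:2]=[CH2:7].C[C:4](C)=[CH:5]C=O>>C[C:4]1(C)[CH2:7][CH:2]=[CH:1][C@H:3](Br)[C@@H:5]1C=O`. Which atoms are they, and what does each carry? C3, C1, C2 and C7 are the four-carbon chain of `[CH2:7]=[CH:2]/[CH:1]=[CH:3]/Br`, with the bromine on C3. C4 and C5 are the carbon-carbon double bond of `C[C:4](C)=[CH:5]C=O`, with two methyl groups on C4 and the formyl group on C5.

As drawn, from left to right, this step is a Diels-Alder reaction.

What has to change between the two sides? C7-C4 forms, and C3-C5 forms. C7-C2 drops to a single bond, C1-C3 drops to a single bond, C4-C5 drops to a single bond, and C2-C1 rises to a double bond. The saddle point is endo, and in it the formyl group is s-cis to the C4-C5 double bond.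

Which level found these structures? The saddle point and the minima on both sides were optimised at B3LYP-D3(BJ)/def2-SVP, and every other level here is a single point on those geometries. That leaves three questions open. How high is the barrier at the level of the geometry? What do the other two levels give for this one saddle point? And how many kcal/mol separate each of them from the geometry's own level?

The setting, unless another is named: electronic energy, B3LYP-D3(BJ)/def2-SVP, the gas phase, with a barrier measured from the separated molecules.

The starting figure for this step is a barrier of 15.4 kcal/mol at B3LYP-D3(BJ)/def2-SVP in the gas phase, in electronic energy, above the separated molecules. Can that figure stand alone, with its level left unnamed? The next calculation yields a barrier of 20.2 kcal/mol at M06-2X/def2-TZVP//B3LYP-D3(BJ)/def2-SVP in the gas phase, in electronic energy, above the separated molecules. The remaining one comes out with a barrier of 19.4 kcal/mol at ωB97X-D/def2-SVP//B3LYP-D3(BJ)/def2-SVP in the gas phase, in electronic energy, above the separated molecules.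

What about the product side of the step? Here the calculation arrives at a reaction energy of -38.9 kcal/mol at B3LYP-D3(BJ)/def2-SVP in the gas phase, in electronic energy, between the separate, relaxed molecules of the two sides. Next stands a reaction energy of -40.9 kcal/mol at M06-2X/def2-TZVP//B3LYP-D3(BJ)/def2-SVP in the gas phase, in electronic energy, between the separate, relaxed molecules of the two sides. The remaining entry is a reaction energy of -46.3 kcal/mol at ωB97X-D/def2-SVP//B3LYP-D3(BJ)/def2-SVP in the gas phase, in electronic energy, between the separate, relaxed molecules of the two sides.

Back to the saddle point, then, and to the size of each shift, taken one level at a time. Set against B3LYP-D3(BJ)/def2-SVP, M06-2X/def2-TZVP//B3LYP-D3(BJ)/def2-SVP raises the barrier, counted from the separated molecules, by 4.8 kcal/mol; both barriers are in electronic energy in the gas phase. For the remaining level, set against B3LYP-D3(BJ)/def2-SVP, ωB97X-D/def2-SVP//B3LYP-D3(BJ)/def2-SVP raises the barrier, counted from the separated molecules, by 4.0 kcal/mol; both barriers are in electronic energy in the gas phase.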